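`COC(=O)[c:1]1c(=O)o[cH:2][cH:9][cH:8]1.F[CH:6]=[CH2:4]`

Notes to self on this pyrone step. On the ring, C1 carries the ester group and sits next to the lactone carbonyl, C2 is bonded to the ring oxygen, and C8 and C9 link the two. On the alkene, C6 carries the fluorine and C4 is a bare methylene end. The reaction as drawn: `COC(=O)[c:1]1c(=O)o[cH:2][cH:9][cH:8]1.F[CH:6]=[CH2:4]>>COC(=O)[C@:1]12C(=O)O[C@H:2]([CH:9]=[CH:8]1)[C@@H:6](F)[CH2:4]2`. As drawn, from left to right, this step is a Diels-Alder reaction of a 2-pyrone with an alkene. The bonds C1-C4 and C2-C6 form, C8-C9 rises to a double bond, and C4-C6, C1-C8 and C2-C9 drop to single bonds.

What would one expect from the structures alone? The forecaster reasoned that the ester and the lactone would lower the frontier orbitals of the diene. The forecaster judged vinyl fluoride a mild partner. The forecaster thought the pyrone ring reluctant to give up its delocalization. The barrier should then sit above that of a simple diene with an activated alkene and below that of an unactivated pair. For the overall energy, the forecaster reasoned that trading two pi bonds for two new single bonds would pay well. It expected the bridged lactone and the lost ring delocalization to cost something. The step should still run downhill.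

Now the numbers. Unless something else is named, an energy here is an electronic energy at ωB97M-V/def2-TZVP on geometries from B3LYP-D3(BJ)/def2-SVP in the gas phase and a barrier is counted from the separated molecules. The calculation gives a barrier that comes to 23.1 kcal/mol in electronic energy above the separated molecules at ωB97M-V/def2-TZVP//B3LYP-D3(BJ)/def2-SVP in the gas phase. The blind forecast of 22.0 kcal/mol for the barrier in electronic energy above the separated molecules at ωB97M-V/def2-TZVP//B3LYP-D3(BJ)/def2-SVP in the gas phase proved 1.1 kcal/mol too low, which counts as a hit.

Next, the kind of energy. With zero-point energy included, there is a barrier that comes to 24.6 kcal/mol in electronic energy with zero-point energy above the separated molecules at ωB97M-V/def2-TZVP//B3LYP-D3(BJ)/def2-SVP in the gas phase. The enthalpy entry is a barrier that comes to 23.7 kcal/mol in enthalpy above the separated molecules at ωB97M-V/def2-TZVP//B3LYP-D3(BJ)/def2-SVP in the gas phase. The free energy of activation is the free-energy difference between the saddle point and the separated reactants in a chosen standard state, the quantity that enters a rate expression. The harmonic treatment has a barrier that comes to 37.9 kcal/mol in free energy (harmonic, 1 atm) above the separated molecules at ωB97M-V/def2-TZVP//B3LYP-D3(BJ)/def2-SVP in the gas phase. Treating the low modes after Grimme leaves a barrier that comes to 38.0 kcal/mol in free energy (low modes after Grimme, 1 atm) above the separated molecules at ωB97M-V/def2-TZVP//B3LYP-D3(BJ)/def2-SVP in the gas phase. Changing the standard state brings a barrier that comes to 36.0 kcal/mol in free energy (harmonic, 1 M) above the separated molecules at ωB97M-V/def2-TZVP//B3LYP-D3(BJ)/def2-SVP in the gas phase. With the Grimme low modes again, this becomes a barrier that comes to 36.1 kcal/mol in free energy (low modes after Grimme, 1 M) above the separated molecules at ωB97M-V/def2-TZVP//B3LYP-D3(BJ)/def2-SVP in the gas phase.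

Then the level of theory, geometries held fixed. Level after level on the same structures (the saddle point and the minima on both sides, from B3LYP-D3(BJ)/def2-SVP), the barrier in electronic energy above the separated molecules in the gas phase reads 19.0 kcal/mol at B3LYP-D3(BJ)/def2-SVP, 27.8 kcal/mol at B3LYP/6-31G(d), 18.8 kcal/mol at B3LYP-D3(BJ)/6-31G(d), 26.1 kcal/mol at ωB97X-D/def2-TZVP and 23.1 kcal/mol at ωB97M-V/def2-TZVP. Each one against the level of the geometry: in electronic energy in the gas phase, the change from B3LYP-D3(BJ)/def2-SVP to B3LYP/6-31G(d)//B3LYP-D3(BJ)/def2-SVP raises the barrier, counted from the separated molecules, by 8.8 kcal/mol. Next, in electronic energy in the gas phase, the change from B3LYP-D3(BJ)/def2-SVP to B3LYP-D3(BJ)/6-31G(d)//B3LYP-D3(BJ)/def2-SVP moves the barrier, counted from the separated molecules, by 0.2 kcal/mol: the two values count as about the same. And in electronic energy in the gas phase, the change from B3LYP-D3(BJ)/def2-SVP to ωB97X-D/def2-TZVP//B3LYP-D3(BJ)/def2-SVP raises the barrier, counted from the separated molecules, by 7.1 kcal/mol.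

Continuum solvent comes after that. The barrier, counted from the separated molecules, moves by 0.0 kcal/mol on the way from the gas phase into a conductor-like polarizable continuum model of toluene, at B3LYP-D3(BJ)/def2-SVP, in electronic energy: the two values count as about the same, and the barrier, counted from the separated molecules, moves by 0.6 kcal/mol on the way from the gas phase into the SMD (solvation model based on density) continuum model of toluene, at B3LYP-D3(BJ)/def2-SVP, in electronic energy: the two values count as about the same. The barrier, counted from the separated molecules, moves by 0.1 kcal/mol on the way from the gas phase into a conductor-like polarizable continuum model of acetonitrile, at B3LYP-D3(BJ)/def2-SVP, in electronic energy: the two values count as about the same, while the barrier, counted from the separated molecules, falls by 1.3 kcal/mol on the way from the gas phase into the SMD (solvation model based on density) continuum model of acetonitrile, at B3LYP-D3(BJ)/def2-SVP, in electronic energy.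

Where does the step lead? The path ends with a -26.5 kcal/mol reaction energy in electronic energy between the minima at the two ends of the path at ωB97M-V/def2-TZVP//B3LYP-D3(BJ)/def2-SVP in the gas phase. The geometry's own level shows a -18.4 kcal/mol reaction energy in electronic energy between the minima at the two ends of the path at B3LYP-D3(BJ)/def2-SVP in the gas phase. The separated molecules show a -31.8 kcal/mol reaction energy in electronic energy between the separate, relaxed molecules of the two sides at ωB97M-V/def2-TZVP//B3LYP-D3(BJ)/def2-SVP in the gas phase. The blind forecast of -29.0 kcal/mol for the reaction energy in electronic energy between the separate, relaxed molecules of the two sides at ωB97M-V/def2-TZVP//B3LYP-D3(BJ)/def2-SVP in the gas phase proved 2.8 kcal/mol too high.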